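How high is the barrier of this step, when one saddle point can be quoted as several different numbers?

Let us start with the structures and leave the energies aside for a moment: `CC(=O)/[CH:5]=[N+:4](/C)[O-:9].COC[C:3](C)=[CH2:1]>>COC[C@:3]1(C)[O:9][N:4](C)[C@@H:5](C(C)=O)[CH2:1]1`. C5 carries an acetyl group and one hydrogen, and it is double-bonded to N4, which bears a methyl group and O9. On the other partner, C1 is a bare methylene end, while C3 carries a methyl group and a methoxymethyl group. The new bonds are C5-C1 and O9-C3. C5-N4 drops to a single bond, and so does C1-C3. The product ring has five atoms: O9, N4, C5, C1 and C3.

The step drawn here, read from left to right, is a 1,3-dipolar cycloaddition of a nitrone to an alkene.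

The saddle point we follow is the exo one, with the acetyl carbonyl group s-trans to the C5-N4 double bond.

From the structures one would expect the acetyl group on C5 to lower the frontier orbital energies and to make the nitrone a more reactive dipole than a plain alkyl nitrone. The forecaster reasoned that this should bring the barrier down somewhat. The forecaster assumed that the alkene would be only mildly activated. The forecaster also reasoned that the reaction should be exothermic since two pi bonds would be traded for two sigma bonds and a quaternary centre would form. It reasoned that the new ring and the weak nitrogen-oxygen linkage would moderate the gain.

Now we need one convention to hold everything else against: unless something else is named, barriers are counted from the separated molecules and given in electronic energy, in the gas phase, at ωB97M-V/def2-TZVP//B3LYP-D3(BJ)/def2-SVP. For our saddle point the calculation finds a barrier that comes to 12.5 kcal/mol in electronic energy above the separated molecules at ωB97M-V/def2-TZVP//B3LYP-D3(BJ)/def2-SVP in the gas phase. The blind forecast of 20.0 kcal/mol for the barrier in electronic energy above the separated molecules at ωB97M-V/def2-TZVP//B3LYP-D3(BJ)/def2-SVP in the gas phase lies 7.5 kcal/mol over the calculated value.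

That is your starting number, and we can now walk from one kind of energy to the next. Zero-point energy comes in with a barrier that comes to 13.6 kcal/mol in electronic energy with zero-point energy above the separated molecules at ωB97M-V/def2-TZVP//B3LYP-D3(BJ)/def2-SVP in the gas phase. The enthalpy of activation is the enthalpy difference between the saddle point and the separated molecules, so it holds the electronic energy, the zero-point energy, the thermal energy of motion and a pressure-volume term. Enthalpy brings a barrier that comes to 13.0 kcal/mol in enthalpy above the separated molecules at ωB97M-V/def2-TZVP//B3LYP-D3(BJ)/def2-SVP in the gas phase.

Free energy is the next kind, and the harmonic treatment yields a barrier that comes to 27.0 kcal/mol in free energy (harmonic, 1 atm) above the separated molecules at ωB97M-V/def2-TZVP//B3LYP-D3(BJ)/def2-SVP in the gas phase. The barrier, counted from the separated molecules, rises by 14.5 kcal/mol when free energy (harmonic, 1 atm) takes the place of electronic energy at B3LYP-D3(BJ)/def2-SVP in the gas phase. Treating the low modes differently leads to a barrier that comes to 27.6 kcal/mol in free energy (low modes after Grimme, 1 atm) above the separated molecules at ωB97M-V/def2-TZVP//B3LYP-D3(BJ)/def2-SVP in the gas phase. Changing the standard state brings a barrier that comes to 25.1 kcal/mol in free energy (harmonic, 1 M) above the separated molecules at ωB97M-V/def2-TZVP//B3LYP-D3(BJ)/def2-SVP in the gas phase. With both changes in place, the calculation arrives at a barrier that comes to 25.7 kcal/mol in free energy (low modes after Grimme, 1 M) above the separated molecules at ωB97M-V/def2-TZVP//B3LYP-D3(BJ)/def2-SVP in the gas phase.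

And where does the step lead? The two ends of the path differ by a reaction energy that comes to -21.6 kcal/mol in electronic energy between the minima at the two ends of the path at B3LYP-D3(BJ)/def2-SVP in the gas phase. The same two ends show a reaction energy that comes to -29.0 kcal/mol in electronic energy between the minima at the two ends of the path at ωB97M-V/def2-TZVP//B3LYP-D3(BJ)/def2-SVP in the gas phase. The separate molecules show a reaction energy that comes to -36.3 kcal/mol in electronic energy between the separate, relaxed molecules of the two sides at ωB97M-V/def2-TZVP//B3LYP-D3(BJ)/def2-SVP in the gas phase. The blind forecast of -28.0 kcal/mol for the reaction energy in electronic energy between the separate, relaxed molecules of the two sides at ωB97M-V/def2-TZVP//B3LYP-D3(BJ)/def2-SVP in the gas phase lies 8.3 kcal/mol over the calculated value.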